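Which way round does `C[C:4](C)=[S+:2][O-:6]` add to the triple bond of `Fc1cccc([C:5]#[CH:7])c1`, and what sets the two transition states apart?

Both paths start from these same two molecules. The sulfur-containing molecule has C4 bearing two methyl groups and double-bonded to S2, and S2 carries O6; sulfur bears the formal positive charge and oxygen the formal negative one. In the alkyne, C5 carries the fluorophenyl ring, C7 carries the hydrogen, and a triple bond joins the two. Both paths also end in the same kind of ring: five atoms, namely S2, O6, C4, C5 and C7, with sulfur and oxygen adjacent and the two methyl groups still on C4. In each product C4-S2 drops to a single bond, and the triple bond between C5 and C7 is left as a double bond inside the ring. Each path makes two new bonds, one from C4 and one from O6, and no bond breaks in either drawing.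

The fork lies in the pairing of those ends. One path is `C[C:4](C)=[S+:2][O-:6].Fc1cccc([C:5]#[CH:7])c1>>C[C:4]1(C)[S:2][O:6][CH:7]=[C:5]1c1cccc(F)c1`: C4 bonds to C5 and O6 bonds to C7. This gives `C[C:4]1(C)[S:2][O:6][CH:7]=[C:5]1c1cccc(F)c1`, with the fluorophenyl-bearing carbon attached to C4 and the hydrogen-bearing carbon attached to oxygen, and the path goes by the name substituted carbon at carbon. The other path is `C[C:4](C)=[S+:2][O-:6].Fc1cccc([C:5]#[CH:7])c1>>C[C:4]1(C)[S:2][O:6][C:5](c2cccc(F)c2)=[CH:7]1`: C4 bonds to C7 and O6 bonds to C5. This gives `CC1(C)C=C(c2cccc(F)c2)OS1`, with the fluorophenyl-bearing carbon attached to oxygen, and the path goes by the name substituted carbon at oxygen.

The bond orders are of Wiberg's kind, in the IAO basis, at B3LYP-D3(BJ)/def2-SVP. How long are the new bonds at each transition state, and how far has each come? How high does each barrier stand, and does the calculation separate the two paths? What distinguishes the transition states themselves?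

Begin with the substituted carbon at carbon path. Its reacting atoms form a ring of five atoms at the transition state. The optimised structure has lengths of 2.49 Å for C4-C5 and 1.89 Å for O6-C7 at the transition state of the substituted carbon at carbon path. Turning from distance to progress, C4-C5 stands at 24% of its change in bond order, and O6-C7 stands at 39% of its change in bond order.

The other path swaps C5 and C7 in those pairings, and its reacting atoms also form a ring of five atoms. Its saddle point has lengths of 2.06 Å for C4-C7 and 2.49 Å for O6-C5 at the transition state of the substituted carbon at oxygen path. On the progress scale, C4-C7 stands at 42% of its change in bond order, and O6-C5 stands at 17% of its change in bond order.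

Next comes the height of each barrier. Energies are given in electronic energy at ωB97M-V/def2-TZVP//B3LYP-D3(BJ)/def2-SVP in the gas phase and a barrier is counted from the separated molecules, unless something else is named. Set side by side, the barrier in electronic energy above the separated molecules at ωB97M-V/def2-TZVP//B3LYP-D3(BJ)/def2-SVP in the gas phase on the substituted carbon at oxygen path, 23.6 kcal/mol, and that on the substituted carbon at carbon path, 23.2 kcal/mol, are about the same. How wide is the gap between them? The barrier in electronic energy above the separated molecules at ωB97M-V/def2-TZVP//B3LYP-D3(BJ)/def2-SVP in the gas phase of the substituted carbon at carbon path and that of the substituted carbon at oxygen path lie 0.4 kcal/mol apart, which counts as about the same. Does the calculation separate the two paths? The substituted carbon at carbon path and the substituted carbon at oxygen path lie too close to name a winner.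

That leaves the transition states themselves. Where do they stand along their paths? The transition state is early in both paths. How do the two new bonds compare on the path that joins O6 to C5? At the transition state of the substituted carbon at oxygen path, O6-C5 is less advanced than C4-C7.

The two products carry the fluorophenyl ring at different ring positions, and they are the next thing to compare. For these two rings, the reaction energy in electronic energy between the separate, relaxed molecules of the two sides at ωB97M-V/def2-TZVP//B3LYP-D3(BJ)/def2-SVP in the gas phase on the substituted carbon at oxygen path, -48.9 kcal/mol, is lower than that on the substituted carbon at carbon path, -45.4 kcal/mol.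

One last question concerns the geometries: how do the barriers stand at the level used to optimise them? The barrier in electronic energy above the separated molecules at B3LYP-D3(BJ)/def2-SVP in the gas phase on the substituted carbon at carbon path, 12.0 kcal/mol, is lower than that on the substituted carbon at oxygen path, 13.2 kcal/mol.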